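Which groups stand at the reacting atoms of `Brc1ccc([CH2:8][OH:3])cc1.C[CH:2]=[O:7]>>Brc1ccc([CH:8]=[O:3])cc1.C[CH2:2][OH:7]`? C8 carries a six-membered aromatic ring with bromine para to it, two hydrogens, one of them H8, and the hydroxyl oxygen O3, which bears H3. C2 carries a methyl group, one hydrogen and the carbonyl oxygen O7. The step drawn here, read from left to right, is an uncatalysed transfer of two hydrogens from an alcohol to a carbonyl group.

What are the four molecules? `OCc1ccc(Br)cc1` is para-bromobenzyl alcohol and `CC=O` is acetaldehyde; `O=Cc1ccc(Br)cc1` is para-bromobenzaldehyde and `CCO` is ethanol.

Which bonds to hydrogen change? H8 passes from C8 to C2: the H8-C8 bond breaks and the H8-C2 bond forms. H3 passes from O3 to O7: the O3-H3 bond breaks and the H3-O7 bond forms.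

What happens between carbon and oxygen? C8-O3 rises to a double bond, and C2-O7 drops to a single bond.

What stands at each centre on the right? C8 bears the ring, one hydrogen and O3. C2 bears the methyl group, the former H8, its other hydrogen and O7, now a hydroxyl oxygen with the former H3.

The structures are the gas-phase ones throughout, and a solvent model is laid on them in single-point calculations; the zero of every barrier is the separated molecules; the barriers told here are electronic energies, all at B3LYP-D3(BJ)/def2-SVP. This step has a barrier of 17.4 kcal/mol in the gas phase and one of 19.8 kcal/mol in a conductor-like polarizable continuum model of acetonitrile, and the shift is +2.4 kcal/mol. Looking at all 249 counted steps of this class, the median of the shifts is +2.4 kcal/mol, and +1.7 kcal/mol to +3.0 kcal/mol is the span of eight in ten; this step is one of the counted; it lies within that span. Where a further step of this class comes in, its barrier in the gas phase plus 2.4 kcal/mol stands for the one in the conductor-like model of acetonitrile; the margin that goes with the estimate is 0.7 kcal/mol, the span's greatest distance from the median; the margin is on the shift alone, not on how true the continuum model is. For the step at hand, 17.4 kcal/mol plus 2.4 kcal/mol gives 19.8 kcal/mol, the very value computed in the conductor-like model of acetonitrile, to the tenth; the barrier in the gas phase, left as it is, lies 2.4 kcal/mol from the value computed in the conductor-like model of acetonitrile. This step's gas-phase barrier is better taken from ωB97M-V/def2-TZVP, which on the same geometries gives 26.7 kcal/mol.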